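`Fc1c(F)c(F)c([C:5]2=[CH:1][C@@H:7]3O[C@H:9]2[CH:2]=[CH:3]3)c(F)c1F`

The pentafluorophenyl group sits on C5, and a double bond joins C5 to C1, which carries a single hydrogen. C1 is bonded to C7 and C5 to C9. C7 and C9 are the two bridgehead carbons, joined to each other through the oxygen bridge. Each bridgehead also has a link to the second double bond of the bicycle: C7 to C3 and C9 to C2. The step as drawn is `Fc1c(F)c(F)c([C:5]2=[CH:1][C@@H:7]3O[C@H:9]2[CH:2]=[CH:3]3)c(F)c1F>>Fc1c(F)c(F)c([C:5]#[CH:1])c(F)c1F.o1[cH:7][cH:3][cH:2][cH:9]1`. As drawn, from left to right, this step is a retro-Diels-Alder loss of an alkyne from a 7-oxanorbornadiene to a furan. The bonds C7-C1 and C9-C5 break. On the right of the arrow, C5 and C1 are joined by a triple bond, and C7, C3, C2, C9 and the oxygen make up the furan ring.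

From these structures one would expect a cycloreversion with a single transition state and no intermediate. The forecaster reasoned that both bonds should stretch in one concerted stage. The forecaster thought that C5 would stabilize partial radical or carbanion-like character better than C1 because of the perfluorinated ring. It expected C9-C5 to be stretched further at the transition state, with C7-C1 lagging. The forecaster argued that the released alkyne would be electron-poor, so the reverse cycloaddition should be easy and the cycloreversion costly. The forecaster reasoned that two sigma bonds would have to be substantially broken before the furan ring regained its stabilization, and that the transition state should lie roughly midway.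

In what follows, energies are given in electronic energy at B3LYP-D3(BJ)/def2-SVP in the gas phase, unless something else is named, and a barrier is counted from the minimum at the reactant end of the path. Throughout, by bond order is meant the Wiberg bond order in the IAO basis.

The atoms to watch along the path are C7, C1, C9 and C5. 3% into the stretch of the path in which the bonds change, the electronic energy at B3LYP-D3(BJ)/def2-SVP in the gas phase stands at 10.2 kcal/mol above the minimum at the reactant end of the path; C7-C1 is 1.58 Å long (bond order 0.94), C9-C5 is 1.72 Å long (0.85).

Where does the transition state lie? The transition state lies at 54% of the stretch of the path in which the bonds change. The calculation gives a 35.4 kcal/mol barrier in electronic energy above the minimum at the reactant end of the path at B3LYP-D3(BJ)/def2-SVP in the gas phase. Beside it stands a 41.7 kcal/mol barrier in electronic energy above the minimum at the reactant end of the path at ωB97M-V/def2-TZVP//B3LYP-D3(BJ)/def2-SVP in the gas phase. The blind forecast of 30.0 kcal/mol for the barrier in electronic energy above the minimum at the reactant end of the path at B3LYP-D3(BJ)/def2-SVP in the gas phase lies 5.4 kcal/mol under the calculated value.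

How far have the bonds come at that saddle point? The blind forecast that the transition state would be central holds: judged by how far the bond changes have come, the transition state is central.

Do C7-C1 and C9-C5 change together, or one after the other? C9-C5 is half changed at 37% of the stretch of the path in which the bonds change, and C7-C1 is half changed at 55% of that stretch. The blind forecast that C9-C5 would change before C7-C1 along the path holds: along the path C7-C1 lags behind C9-C5. At the transition state, C7-C1 is less advanced than C9-C5.

As for the course of the whole path, the blind forecast that the path would run in one stage holds: the path runs in one stage.

Then the same two bonds, C7-C1 and C9-C5, once more. 96% into the stretch of the path in which the bonds change, the electronic energy at B3LYP-D3(BJ)/def2-SVP in the gas phase stands at 21.3 kcal/mol above the minimum at the reactant end of the path; C7-C1 is 2.51 Å long (bond order 0.07), C9-C5 is 2.75 Å long (0.04). The point at 96% of that stretch is not the path's end: its energy stands 14.4 kcal/mol above the minimum at the product end of the path. The step carries a 6.9 kcal/mol reaction energy in electronic energy between the minima at the two ends of the path at B3LYP-D3(BJ)/def2-SVP in the gas phase.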